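The question is how high the barrier of the step `C[CH:3]=[N+:1]=[N-:7].COC[C:6]1=[CH:5]CCC1>>COC[C@:6]12CCC[C@H:5]1[N:7]=[N:1][C@@H:3]2C` stands, and what that number depends on.

C3 carries a methyl group and one hydrogen and is bonded to N1, which is bonded to the terminal N7. In the other partner, C6 carries the methoxymethyl group and is double-bonded to C5, which carries one hydrogen, and both atoms belong to a five-membered carbon ring. As drawn, from left to right, this step is a 1,3-dipolar cycloaddition of a diazo compound to an alkene. Two bonds form, C3-C6 and N7-C5. C6-C5 drops to a single bond, and so does C3-N1. The five atoms C3, N1, N7, C5 and C6 make up the ring of the transition state.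

The forecaster reasoned that an unactivated cyclopentene would be a poor partner for this dipole. It reasoned that the methoxymethyl group would do nothing to activate the alkene. It also expected a penalty on the barrier from the quaternary centre forming at C6, and the forecaster judged that the methyl group on C3 would add to that penalty. For the reaction energy, the forecaster reasoned that strong new single bonds would replace weak pi bonds. It expected the fused skeleton and the quaternary centre to cost a part of that gain.

For the energies, what follows is electronic energy at ωB97M-V/def2-TZVP on geometries from B3LYP-D3(BJ)/def2-SVP in the gas phase, with each barrier counted from the separated molecules, wherever nothing else is named. The calculation finds for this step a barrier that comes to 15.5 kcal/mol in electronic energy above the separated molecules at ωB97M-V/def2-TZVP//B3LYP-D3(BJ)/def2-SVP in the gas phase. The blind forecast of 22.0 kcal/mol for the barrier in electronic energy above the separated molecules at ωB97M-V/def2-TZVP//B3LYP-D3(BJ)/def2-SVP in the gas phase was 6.5 kcal/mol too high.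

The complex of the two partners offers a second zero, and from it the calculation reaches a barrier that comes to 19.1 kcal/mol in electronic energy above the complex of the two partners at ωB97M-V/def2-TZVP//B3LYP-D3(BJ)/def2-SVP in the gas phase. The distance between the two zeros can also be read at the level of the geometries. Counted from the complex of the two partners the barrier in electronic energy at B3LYP-D3(BJ)/def2-SVP in the gas phase is 5.0 kcal/mol higher than counted from the separated molecules. The depth of the complex is no sharp number here: in a double-zeta basis close partners borrow each other's basis functions, and that lowers both the complex and the transition state by a few kcal/mol against the separated molecules.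

Now the level of theory, with the geometries kept as they are. The barrier in electronic energy above the separated molecules in the gas phase, always with the saddle point and the minima on both sides as optimised at B3LYP-D3(BJ)/def2-SVP, comes to 11.5 kcal/mol at B3LYP-D3(BJ)/def2-SVP, 17.1 kcal/mol at M06-2X/def2-TZVP, 13.7 kcal/mol at PBE0-D3(BJ)/def2-TZVP, 14.5 kcal/mol at ωB97X-D/def2-SVP and 15.5 kcal/mol at ωB97M-V/def2-TZVP. Measured against the geometry's own level, going from B3LYP-D3(BJ)/def2-SVP to M06-2X/def2-TZVP//B3LYP-D3(BJ)/def2-SVP, in electronic energy in the gas phase, raises the barrier, counted from the separated molecules, by 5.6 kcal/mol. In the same way, going from B3LYP-D3(BJ)/def2-SVP to PBE0-D3(BJ)/def2-TZVP//B3LYP-D3(BJ)/def2-SVP, in electronic energy in the gas phase, raises the barrier, counted from the separated molecules, by 2.2 kcal/mol. Likewise, going from B3LYP-D3(BJ)/def2-SVP to ωB97X-D/def2-SVP//B3LYP-D3(BJ)/def2-SVP, in electronic energy in the gas phase, raises the barrier, counted from the separated molecules, by 3.0 kcal/mol.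

The step ends in the bicyclic product `COC[C@]12CCC[C@H]1N=N[C@@H]2C`. The calculation reaches a reaction energy that comes to -42.7 kcal/mol in electronic energy between the separate, relaxed molecules of the two sides at ωB97M-V/def2-TZVP//B3LYP-D3(BJ)/def2-SVP in the gas phase. The blind forecast of -31.0 kcal/mol for the reaction energy in electronic energy between the separate, relaxed molecules of the two sides at ωB97M-V/def2-TZVP//B3LYP-D3(BJ)/def2-SVP in the gas phase was 11.7 kcal/mol too high. The path itself has a reaction energy that comes to -35.7 kcal/mol in electronic energy between the minima at the two ends of the path at ωB97M-V/def2-TZVP//B3LYP-D3(BJ)/def2-SVP in the gas phase. The optimisation yields a reaction energy that comes to -28.7 kcal/mol in electronic energy between the minima at the two ends of the path at B3LYP-D3(BJ)/def2-SVP in the gas phase.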